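Start with what hangs on the reacting atoms. In `[CH2:2]=[NH+:5][CH2-:7]` the chain of C2, N5 and C7 carries only hydrogens: both end carbons are plain methylene groups, N5 has a formal positive charge and one hydrogen, and C7 has a formal negative charge. In `[CH:9]#[C:1]CC[Si](C)(C)C` the triple bond joins C1 and C9. C9 carries one hydrogen, while C1 carries two methylene groups in a row that end at a trimethylsilyl group.

The whole change as drawn is `[CH2:2]=[NH+:5][CH2-:7].C[Si](C)(C)CC[C:1]#[CH:9]>>C[Si](C)(C)CC[C:1]1=[CH:9][CH2:2][NH:5][CH2:7]1`. Two bonds form, C2-C9 and C7-C1. The product `C[Si](C)(C)CC[C:1]1=[CH:9][CH2:2][NH:5][CH2:7]1` keeps a double bond between C1 and C9 inside a five-membered ring, and its nitrogen is a neutral amine. At the transition state the reacting atoms form a ring of five atoms.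

As drawn, from left to right, this step is a 1,3-dipolar cycloaddition of an azomethine ylide to an alkyne.

From these structures one would expect an easy step. The forecaster reasoned that an ylide with bare end carbons was high in energy and strongly nucleophilic. Such a partner should add to almost any multiple bond with ease. For the end of the step, the forecaster argued that two new carbon-carbon single bonds should more than pay for the lost pi bond of the alkyne. It reasoned that turning a charge-separated species into a neutral amine should release much energy as well.

Now for real numbers. Energies are given in electronic energy at ωB97M-V/def2-TZVP//B3LYP-D3(BJ)/def2-SVP in the gas phase and a barrier is counted from the separated molecules, unless something else is named.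

The calculation finds a barrier of 2.2 kcal/mol in electronic energy above the separated molecules at ωB97M-V/def2-TZVP//B3LYP-D3(BJ)/def2-SVP in the gas phase. The blind forecast of 6.0 kcal/mol for the barrier in electronic energy above the separated molecules at ωB97M-V/def2-TZVP//B3LYP-D3(BJ)/def2-SVP in the gas phase turned out 3.8 kcal/mol too high.

The same saddle point can be quoted in other kinds of energy, so take them one at a time. Zero-point energy comes first, with a barrier of 3.6 kcal/mol in electronic energy with zero-point energy above the separated molecules at ωB97M-V/def2-TZVP//B3LYP-D3(BJ)/def2-SVP in the gas phase. Enthalpy is next, with a barrier of 3.0 kcal/mol in enthalpy above the separated molecules at ωB97M-V/def2-TZVP//B3LYP-D3(BJ)/def2-SVP in the gas phase. Free energy in the harmonic treatment brings a barrier of 14.7 kcal/mol in free energy (harmonic, 1 atm) above the separated molecules at ωB97M-V/def2-TZVP//B3LYP-D3(BJ)/def2-SVP in the gas phase. At B3LYP-D3(BJ)/def2-SVP in the gas phase, free energy (harmonic, 1 atm) in place of electronic energy raises the barrier, counted from the separated molecules, by 12.5 kcal/mol. Handling the low modes after Grimme gives a barrier of 15.6 kcal/mol in free energy (low modes after Grimme, 1 atm) above the separated molecules at ωB97M-V/def2-TZVP//B3LYP-D3(BJ)/def2-SVP in the gas phase.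

One more choice remains for anyone planning a reaction with dissolved partners. The standard state of a free energy for dissolved molecules is the fixed concentration to which each species is referred, a molar scale in place of a gas pressure. On that molar footing the harmonic treatment gives a barrier of 12.8 kcal/mol in free energy (harmonic, 1 M) above the separated molecules at ωB97M-V/def2-TZVP//B3LYP-D3(BJ)/def2-SVP in the gas phase. The Grimme treatment stands at a barrier of 13.7 kcal/mol in free energy (low modes after Grimme, 1 M) above the separated molecules at ωB97M-V/def2-TZVP//B3LYP-D3(BJ)/def2-SVP in the gas phase.

Where does the step lead? The path ends with a reaction energy of -84.2 kcal/mol in electronic energy between the minima at the two ends of the path at ωB97M-V/def2-TZVP//B3LYP-D3(BJ)/def2-SVP in the gas phase. The geometry level has a reaction energy of -79.1 kcal/mol in electronic energy between the minima at the two ends of the path at B3LYP-D3(BJ)/def2-SVP in the gas phase. The free molecules show a reaction energy of -87.8 kcal/mol in electronic energy between the separate, relaxed molecules of the two sides at ωB97M-V/def2-TZVP//B3LYP-D3(BJ)/def2-SVP in the gas phase. The blind forecast of -68.0 kcal/mol for the reaction energy in electronic energy between the separate, relaxed molecules of the two sides at ωB97M-V/def2-TZVP//B3LYP-D3(BJ)/def2-SVP in the gas phase turned out 19.8 kcal/mol too high.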